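Groups on the reacting atoms, as drawn in `C[O:3][C@H:8](C)[CH2:7][O:6]N>>C[O:3][CH2:7][C@H:8](C)[O:6]N`: the secondary carbon C8 carries the methoxy oxygen O3, and the neighbouring methylene carbon C7 carries O6, an oxygen with an amino nitrogen on its far side. In this step, as in every member of its class, two carbon-oxygen bonds form and two carbon-oxygen bonds break; the members are steps that start from one molecule, all from two public data sets and recomputed here. The sorting looks at the changing bonds and at which of them share an atom, at nothing beyond in the molecule; the members hold up to 9 non-hydrogen atoms. The reactant is an open-chain ether with an amino group on oxygen, and neither side of the drawing has a ring or a formal charge. C8 is a stereocentre, with a methyl group and one hydrogen beside O3 and C7. O3 has its own methyl group as its second partner. C7 bears two hydrogens, and the nitrogen on O6 bears two hydrogens and has no other heavy neighbour. Counting along the chain, O3 stands two bonds from C7 by way of C8, and O6 stands two bonds from C8 by way of C7. Those are the pairs that have to join. C8-O3 breaks and C7-O6 breaks, while C8-O6 forms and C7-O3 forms. At the saddle point the reacting atoms form a ring of four atoms. New in the product: C8 now bears O6 with its amino group, and C7 now bears O3 with its methyl group. The geometries come from B3LYP-D3(BJ)/def2-SVP; the barriers, electronic energies in the gas phase, count from the minimum at the reactant end of the path. From M06-2X/def2-TZVP to ωB97M-V/def2-TZVP this step's barrier goes from 90.4 kcal/mol to 84.8 kcal/mol: by -5.6 kcal/mol. Of its class 127 steps are computed alike: for them that move has a median of -5.4 kcal/mol, and eight of ten lie between -6.3 kcal/mol and -3.8 kcal/mol: this step lies inside that span. The barrier at M06-2X/def2-TZVP with the class's median added came within 1.6 kcal/mol of the barrier at ωB97M-V/def2-TZVP in eight of ten or more of these steps: allow for as much on a next step of the class. With nothing added this step's barriers at M06-2X/def2-TZVP and at ωB97M-V/def2-TZVP lie 5.6 kcal/mol apart; once the median is added the distance is 0.2 kcal/mol (the sum: 85.0 kcal/mol): within the allowance. This step belongs to the 127 steps counted.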